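The forecaster thought that one of these molecules would add as a dipole across the carbon-carbon double bond of the other and close a five-membered ring. Give the two molecules their names: partner A is `C/[N:4]=[N+:8](\C)[N-:9]C(C)=O`, which bears N4, N8 and N9, and partner B is `[CH2:3]=[CH:1]C(=O)OC`, which bears C1 and C3.

Now read the drawings with me. N8 sits between N4 and N9 and bears a methyl group and a positive charge. N9 bears an acetyl group and a negative charge. N4 bears a methyl group and is double-bonded to N8. C1 bears the ester group, and C3 is the methylene end of the alkene. Two bonds must form, N4-C3 and N9-C1.

What would you ask of these atoms? The forecaster reasoned that the acetyl group should draw the lone pair of N9 into its carbonyl and weaken N9 as a nucleophile. The forecaster judged that the methyl group should make N4 the better electron donor. The forecaster argued that the ester group should polarise the alkene and leave C3 as the electrophilic end. From this pairing the forecaster concluded that N4-C3 should be the shorter forming bond at the transition state and that N9-C1 should be the longer, and it guessed a length for each.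

And how high should the climb be? The forecaster reasoned that partner A should be a reactive dipole and that partner B should be an activated alkene, and it inferred a barrier from that match. What should the transition state look like? The forecaster pictured two strong new bonds making the step exothermic, and it concluded that the transition state should be early.

Now turn to the calculation. The path has a single stage. Its saddle point carries a single imaginary frequency of 415i cm-1, and the five reacting atoms form a ring there, exo and with the ester carbonyl group s-trans to the C3-C1 double bond.

Start with the geometry, one bond at a time. How long is the bond from N4 to C3? The optimised structure has N4-C3 measuring 1.94 Å at the transition state. The forecast of 2.22 Å for N4-C3 was 0.28 Å too long. Now look across the ring at the other forming bond. There the saddle point shows N9-C1 measuring 2.28 Å. The forecast of 2.48 Å for N9-C1 was 0.20 Å too long. Where do the two bonds finish? Follow them along the path and you reach N4-C3 measuring 1.45 Å at the product end of the path and N9-C1 measuring 1.46 Å.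

Length is one gauge, and bond order is another. Bond orders are Wiberg bond orders in the IAO basis and charges are IAO charges, at B3LYP-D3(BJ)/def2-SVP. At the saddle point you read an N4-C3 bond order of 0.49 at the transition state and an N9-C1 bond order of 0.28. Inside the partners you read an N4-N8 bond order of 1.28, a C3-C1 bond order of 1.42 and an N8-N9 bond order of 1.27.

How far have the forming bonds come? N4-C3 stands at 49% of its change in bond order, and N9-C1 stands at 29% of its change in bond order. The imaginary mode gives you a second view: of the stretching of the two forming bonds in the imaginary mode, N4-C3 makes up 88%, and of the stretching of the two forming bonds in the imaginary mode, N9-C1 makes up 12%. On average the two forming bonds stand at 39% of their change in bond order at the transition state. The blind forecast that the transition state would be early holds: this is an early transition state.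

Now for the energies. Fix the convention with me: the level is B3LYP-D3(BJ)/def2-TZVP//B3LYP-D3(BJ)/def2-SVP in the gas phase and the energies are given in electronic energy, unless something else is named; a barrier is counted from the separated molecules. What does the whole step give back? Between the two sides stands a reaction energy in electronic energy between the separate, relaxed molecules of the two sides at B3LYP-D3(BJ)/def2-TZVP//B3LYP-D3(BJ)/def2-SVP in the gas phase that comes to -38.6 kcal/mol.

Next, what does it cost to reach the saddle point? The electronic distortion energy of partner A at B3LYP-D3(BJ)/def2-SVP in the gas phase, 9.6 kcal/mol, and that of partner B, 9.8 kcal/mol, are about the same. The 9.6 kcal/mol of electronic energy to distort partner A, the 9.8 kcal/mol of electronic energy to distort partner B and the electronic interaction energy of -16.0 kcal/mol between them add up to the barrier of 3.4 kcal/mol in electronic energy above the separated molecules at B3LYP-D3(BJ)/def2-SVP in the gas phase.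

What about a continuum medium? Going from the gas phase to the SMD (solvation model based on density) continuum model of acetonitrile at B3LYP-D3(BJ)/def2-SVP, in electronic energy, raises the barrier, counted from the separated molecules, by 2.2 kcal/mol. Going from the gas phase to the SMD (solvation model based on density) continuum model of toluene at B3LYP-D3(BJ)/def2-SVP, in electronic energy, moves the barrier, counted from the separated molecules, by 0.9 kcal/mol, which counts as about the same.

One last question: how high is the climb as the functional and the basis set vary? The barrier in electronic energy above the separated molecules in the gas phase, always with the saddle point and the minima on both sides as optimised at B3LYP-D3(BJ)/def2-SVP, comes to 3.4 kcal/mol at B3LYP-D3(BJ)/def2-SVP, 11.3 kcal/mol at ωB97M-V/def2-TZVP, 9.9 kcal/mol at ωB97X-D/6-311+G(d,p), 6.4 kcal/mol at ωB97X-D/def2-SVP and 9.6 kcal/mol at B3LYP-D3(BJ)/def2-TZVP. The blind forecast of 12.5 kcal/mol for the barrier in electronic energy above the separated molecules at B3LYP-D3(BJ)/def2-TZVP//B3LYP-D3(BJ)/def2-SVP in the gas phase was 2.9 kcal/mol too high. This step's reaction energy is better taken from ωB97M-V/def2-TZVP, which on the same geometries gives -50.2 kcal/mol.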